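`C/[N:8]=[N+:1](\C)[N-:4]C.N#CC[CH:3]=[CH2:9]>>C[N:8]1[N:1](C)[N:4](C)[C@H:3](CC#N)[CH2:9]1`

`C/[N:8]=[N+:1](\C)[N-:4]C.C[CH:3]=[CH2:9]>>C[N:8]1[N:1](C)[N:4](C)[C@H:3](C)[CH2:9]1`

Taken from left to right as drawn, the one reaction is a 1,3-dipolar cycloaddition of an azimine to an alkene and so is the other.

Both reactions use the same azimine: a chain of three nitrogens, N8, N1 and N4, each carrying a methyl group, drawn with a plus charge on N1 and a minus charge on N4. It stands on the left-hand side of the cyanomethyl member and of the methyl member alike. Its partner on that side is a terminal alkene, with C9 as the methylene end and C3 as the substituted end. On the right-hand side of each reaction stands a single uncharged ring of five atoms: N8, N1, N4, C3 and C9. Two new bonds make that ring: N8-C9 forms and N4-C3 forms. N8-N1 drops to a single bond and C9-C3 drops to a single bond, so both double bonds of the left-hand side are gone, and the drawn charges with them. The one group that changes is the group on C3: cyanomethyl in the cyanomethyl member, methyl in the methyl member. On both sides it sits directly on C3, an atom whose bonds change. In the cyanomethyl member, a methylene links C3 to the cyano group, which stands one carbon away from C3.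

The reaction energies compared are electronic ones, from the single level B3LYP-D3(BJ)/def2-SVP; both reaction energies are defined alike: the difference between the separate, relaxed molecules of the two sides, with the left-hand side subtracted; a difference of 1.0 kcal/mol or less is too close to call; above that, the lower reaction energy is the more negative or less positive one; in the solvent model no structure is relaxed again: reactants and products stand as optimised in the gas phase.

The reaction energies in the gas phase are -34.4 kcal/mol (the cyanomethyl member) and -28.8 kcal/mol (the methyl member): a difference of 5.6 kcal/mol, and the cyanomethyl member lies lower.

The cyanomethyl member has a reaction energy of -31.3 kcal/mol in a conductor-like polarizable continuum model of acetonitrile, the methyl member one of -25.6 kcal/mol; the cyanomethyl member's reaction energy is the lower of the two, by 5.7 kcal/mol.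

Subtracting the cyanomethyl member's reaction energy from the methyl member's gives the energy of a formal exchange: the methyl member's reaction forwards, the cyanomethyl member's backwards.

Between the gas phase and the conductor-like model of acetonitrile the shifts in reaction energy are +3.1 kcal/mol for the cyanomethyl member, +3.2 kcal/mol for the methyl member: the difference goes from +5.6 kcal/mol to +5.7 kcal/mol, a change of 0.1 kcal/mol.

From 214 reactions of this class 289 pairs were formed and counted: this change of medium shifts a reaction energy by 6.1 kcal/mol and the difference within a pair by 1.0 kcal/mol, median sizes; in eight pairs out of ten the difference changes by at most 1.7 kcal/mol; ranking is possible in the gas phase for 224 pairs: in the conductor-like model of acetonitrile the ranking comes out the same in 193, opposite in 1, too close to call in 30; this pair is part of that count.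

If a further pair from the class is to be judged, estimate the difference in the conductor-like model of acetonitrile by the one in the gas phase; eight times out of ten the two lie within 1.7 kcal/mol; in 193 of the 224 ranked pairs the lower member stays the same; the 1.0 kcal/mol of a difference compares with 6.1 kcal/mol for a reaction energy on its own: at least double; the counts compare one setting with the other and give no verdict on the continuum model.

Carried over unchanged, this pair's difference would be off by 0.1 kcal/mol, within the 1.7 kcal/mol allowed; the ranking is the same both times: the cyanomethyl member lies lower in the gas phase and in the conductor-like model of acetonitrile.

How often such an estimate holds was counted on some computed cases of the class; for further cases it may hold less often.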